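`CC(C)[C:3](C)=[C:5]=O.FC[CH:4]=[O:9]>>CC(C)[C@@:3]1(C)[C:5](=O)[O:9][C@H:4]1CF`

`CO[C:3](C)=[C:5]=O.FC[CH:4]=[O:9]>>CO[C@:3]1(C)[C:5](=O)[O:9][C@@H:4]1CF`

Read from left to right, both reactions drawn here are of one class: each is a [2+2] cycloaddition of a ketene with a carbonyl compound to a beta-lactone.

The two structures differ in a single group: where the isopropyl member carries an isopropyl group on C3, the methoxy member carries a methoxy group on that same atom. The rest of the drawing is common to both. In each ketene, C3 is doubly bonded to C5, and C5 is doubly bonded to an oxygen atom that bears no label; besides the changed group, C3 holds a methyl group. The partner in both members is fluoroacetaldehyde, whose carbonyl carbon C4 carries one hydrogen and a fluoromethyl group and is doubly bonded to O9. Two bonds form, C3-C4 and C5-O9. C3-C5 drops to a single bond, and C4-O9 drops to a single bond. The changed group stands directly on C3, an atom that gains a bond; it is attached through carbon in the isopropyl member and through oxygen in the methoxy member. Each product is a beta-lactone with a four-membered ring of three carbons and one oxygen. In that ring, C3 bears the methyl group and the changed group, C4 bears the hydrogen and the fluoromethyl group, and C5 is a carbonyl carbon bonded to O9. Both products are drawn with a defined configuration at C3 and C4.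

Which barrier is the lower is said only for gaps over 1.0 kcal/mol; all barriers here are electronic energies in the gas phase; either member's barrier starts from the separated molecules; both levels use one set of geometries, optimised at B3LYP-D3(BJ)/def2-SVP.

At M06-2X/def2-TZVP, the isopropyl member has a barrier of 26.0 kcal/mol and the methoxy member one of 20.0 kcal/mol; between the two lies a gap of 6.0 kcal/mol, the methoxy member being the lower.

The isopropyl member's barrier stands at 24.7 kcal/mol and the methoxy member's at 20.0 kcal/mol at ωB97M-V/def2-TZVP; the gap is 4.7 kcal/mol, and the lower barrier is the methoxy member's.

Going from M06-2X/def2-TZVP to ωB97M-V/def2-TZVP, the barrier of the isopropyl member moves by -1.3 kcal/mol, that of the methoxy member by 0.0 kcal/mol; taken as the methoxy member's barrier less the isopropyl member's, the gap is -6.0 kcal/mol at M06-2X/def2-TZVP and -4.7 kcal/mol at ωB97M-V/def2-TZVP, a move of 1.3 kcal/mol.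

Taking the counted pairs of the class together, 461 pairs of 357 reactions, a gap moves by 0.2 kcal/mol in the median where a barrier moves by 1.0 kcal/mol (sizes alone), and by 0.6 kcal/mol or less in eight pairs of ten; the order that is called at M06-2X/def2-TZVP, in 335 pairs, stands at ωB97M-V/def2-TZVP in 322, is turned round in none and is too close to call in 13; the count takes in this pair too.

As for a further pair of this class, what the gap is at M06-2X/def2-TZVP serves as the estimate at ωB97M-V/def2-TZVP, and eight of ten stay within 0.6 kcal/mol of that; the barriers themselves move at least twice as far: 1.0 kcal/mol in the median against 0.2 kcal/mol; these numbers are on the change of level alone, not on how true either level is.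

Here the gap moves by 1.3 kcal/mol, which is beyond the allowance of 0.6 kcal/mol; and the order stands: the lower barrier is the methoxy member's at M06-2X/def2-TZVP and at ωB97M-V/def2-TZVP.

How often such an estimate holds was counted on some computed cases of the class; for further cases it may hold less often.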